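Start at the reactant end of the path, before any bond has started to change. The whole step as drawn is `C/[N:1]=[N+:9](\C)[N-:6]C(=O)C(F)(F)F.c1cncc([C:2]#[CH:3])c1>>C[N:1]1[N:9](C)[N:6](C(=O)C(F)(F)F)[CH:3]=[C:2]1c1cccnc1`. As drawn, from left to right, this step is a 1,3-dipolar cycloaddition of an azimine to an alkyne.

Take the two partners one at a time, the way I would read them off a reaction scheme. The azimine is `C/[N:1]=[N+:9](\C)[N-:6]C(=O)C(F)(F)F`. I read it along its chain of three nitrogens. N1 carries a methyl group and is drawn with a double bond to N9. N9, the middle nitrogen, carries the second methyl group and the formal positive charge. N6, at the other end of the chain, carries the formal negative charge and bears a trifluoroacetyl group: its carbonyl carbon is bonded directly to N6, and a trifluoromethyl group sits on that carbonyl carbon. The two ends of the chain therefore carry different groups, a methyl group on one and an acyl group on the other.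

The alkyne is `c1cncc([C:2]#[CH:3])c1`. Its triple bond runs between C2 and C3. C3 is the terminal carbon and carries one hydrogen. C2 carries the pyridine ring, attached through a ring carbon, with a single ring carbon between that point and the ring nitrogen. The two ends of this triple bond differ as well: a hydrogen on one, a pyridine ring on the other.

The product shows how the ends pair up: `C[N:1]1[N:9](C)[N:6](C(=O)C(F)(F)F)[CH:3]=[C:2]1c1cccnc1`. Each end of the nitrogen chain takes one carbon of the alkyne. N1-C2 forms, joining the methyl-bearing nitrogen to the pyridine-bearing carbon. N6-C3 forms, joining the acylated nitrogen to the carbon with the hydrogen. A ring closes through N1, N9, N6, C3 and C2. Nothing breaks as drawn. N1-N9 drops to a single bond. C2-C3, a triple bond in the alkyne, is drawn as a double bond in the product, the one double bond of the new ring. The product is drawn with no formal charges. All three ring nitrogens carry a group: a methyl group on N1, a methyl group on N9, the trifluoroacetyl group on N6. The pyridine-bearing C2 stands next to N1, and the hydrogen-bearing C3 stands next to N6. At the saddle point the reacting atoms form a ring of five atoms.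

A bond's progress is the share made of its change in Wiberg bond order from end to end of the path; the energies, electronic, in the gas phase, at B3LYP-D3(BJ)/def2-SVP, count from the complex of the two partners. The step has a barrier of 14.3 kcal/mol and a reaction energy of -48.4 kcal/mol. At the saddle point N1-C2 measures 2.26 Å (bond order 0.28) and N6-C3 measures 2.04 Å (bond order 0.37). The 158 steps of its class, computed alike, have a median of 30% for how far the two forming bonds have come at the saddle point, and eight of ten lie between 28% and 32%; here it is 31% on the mean: this step lies at the upper edge of that span, within a point of its end. Halved at the median of their reaction energies, -51.5 kcal/mol, these steps show a median of 29% at the saddle points of the more downhill half and of 30% in the other half: within a point of each other: in this class the two halves do not part; this step is of the less downhill half. Three classes computed alike, in the order of their median reaction energies, each with that median and with the median of how far the bonds have come at its saddle points: this step's own class, 158 steps: -51.5 kcal/mol, 30%; 43 steps of the kind a retro-Diels-Alder loss of an alkene from a bicyclooctadiene to an arene: -10.3 kcal/mol, 50%; 409 steps of the kind a retro-hetero-Diels-Alder loss of carbon dioxide from a 3,6-dihydro-2-pyranone to a diene: -0.4 kcal/mol, 53%. Within 2 points of the median of this step's class: there lie eight of ten or more of its steps, and so much a next step of the class has to allow for.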